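`CC(=O)O[C:5](=[CH2:1])[CH2:3][O:6][S@@:4](=O)c1ccccc1`

The bond C1-S4 has to form and the bond C3-O6 has to break in `CC(=O)O[C:5](=[CH2:1])[CH2:3][O:6][S@@:4](=O)c1ccccc1>>CC(=O)O[C:5]([CH2:1][S:4](=O)(c1ccccc1)=[O:6])=[CH2:3]`. The step drawn here, read from left to right, is a [2,3] rearrangement of an allyl sulfinate to an allyl sulfone. The drawn structures also demand changes in the carbon frame and at sulfur: C1-C5 drops to a single bond, C5-C3 rises to a double bond and O6-S4 rises to a double bond. C5 carries the acetoxy group, C1 is a terminal methylene end, C3 is the methylene that holds O6, and S4 carries the phenyl group and a second oxygen. S4 is bonded to O6 in the reactant and to both O6 and C1 in the product, so the sulfur ends up attached at the opposite end of the three-carbon unit. The reacting atoms C1, C5, C3, O6 and S4 form a ring of five atoms at the transition state. Does the path pass through an intermediate? How far has each of the two bonds come at the saddle point, and which one is further along? Where between reactant and product does that point lie? Which atoms take up charge as C3-O6 stretches? How high is the barrier, and where does the step end?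

The bond orders are of Wiberg's kind, in the IAO basis and the charges are IAO charges, at B3LYP-D3(BJ)/def2-SVP. As for the course of the step, the path runs in one stage. The optimised saddle point has 2.56 Å for C1-S4 and 2.08 Å for C3-O6 at the transition state. For comparison, the end points of these two bonds offer C3-O6 at 1.43 Å at the reactant end of the path and C1-S4 at 1.84 Å at the product end of the path. The bond orders of the two reacting bonds are a bond order of 0.21 for C1-S4 at the transition state and a bond order of 0.36 for C3-O6. In the carbon frame, the same structure has a bond order of 1.46 for C1-C5 and a bond order of 1.38 for C5-C3. In terms of progress, C1-S4 has covered 27% of the way to its product bond order, and C3-O6 has covered 62% of the way to its product bond order. Along the path C1-S4 lags behind C3-O6. The two forming and breaking bonds have made 45% of their change in bond order on average at the transition state, and the transition state is central. The charge at the departing oxygen goes from -0.56 e on O6 at the reactant end of the path to -0.75 e on O6 at the transition state. At sulfur, the same comparison sets 1.24 e on S4 at the reactant end of the path beside 1.44 e on S4 at the transition state. The remaining questions concern energy. The level is ωB97M-V/def2-TZVP//B3LYP-D3(BJ)/def2-SVP in the gas phase, the energies are given in electronic energy and a barrier is counted from the minimum at the reactant end of the path, unless something else is named. For the climb to the saddle point, the calculation gives a barrier that comes to 38.8 kcal/mol in electronic energy above the minimum at the reactant end of the path at ωB97M-V/def2-TZVP//B3LYP-D3(BJ)/def2-SVP in the gas phase. The step ends with a -13.7 kcal/mol reaction energy in electronic energy between the minima at the two ends of the path at ωB97M-V/def2-TZVP//B3LYP-D3(BJ)/def2-SVP in the gas phase.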